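Which bonds have to be made and which have to give way can be read, atom label by atom label, off the reaction as drawn: `C[C:5]#[N+:4][S-:8].CN(C)C(=O)[C:6]#[N:2]>>CN(C)C(=O)[c:6]1[s:8][n:4][c:5](C)[n:2]1`. As drawn, from left to right, this step is a 1,3-dipolar cycloaddition of a nitrile sulfide to a cyano group.

Two bonds have to be made, C5-N2 and S8-C6, and each joins an end of one molecule to an end of the other. No pair of atoms joined on the left comes apart on the right. The bonds that give way are two triple bonds, one in each starting molecule. C5-N4 is triple on the left and double on the right, with the ring written in alternating single and double bonds. N2-C6 is likewise triple on the left and double on the right.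

One starting molecule, `C[C:5]#[N+:4][S-:8]`, is acetonitrile sulfide, a three-atom chain running from C5 through N4 to S8, with a formal plus charge on N4 and a formal minus charge on S8. A methyl group sits on C5, and S8 is a bare chain end. The other, `CN(C)C(=O)[C:6]#[N:2]`, has its cyano group on the carbonyl carbon of a dimethylamide group; that carbonyl carbon is the substituent on C6, and N2 is a bare end. The orientation is fixed by the drawing: S8 bonds to the carbon carrying the amide group, and C5 bonds to the cyano nitrogen. The one product, `C[c:5]1[n:4][s:8][c:6](C(=O)N(C)C)[n:2]1`, is a thiadiazole, with S8, N4, C5, N2 and C6 in a five-membered ring and no formal charge.

A reaction energy here is the product side's energy less the reactant side's, taken between the separate, relaxed molecules of the two sides; geometries, harmonic frequencies and energies are all computed at B3LYP-D3(BJ)/def2-SVP in the gas phase; the class is one in which two molecules become one. The electronic reaction energy of this step, -55.6 kcal/mol, becomes -51.6 kcal/mol with zero-point energy: the correction amounts to +4.0 kcal/mol. The correction is a change in zero-point energy, the energy that every vibration keeps even at absolute zero: one molecule made from two has more vibrations than the two had together. Over all 22,029 computed steps in which two molecules become one, whatever their class, none larger than 28 non-hydrogen atoms, around a median of +4.5 kcal/mol, four in five of the corrections lie from +3.4 kcal/mol to +5.6 kcal/mol; for a similar step of a class not counted here: add 4.5 kcal/mol to its electronic reaction energy; margin 1.1 kcal/mol. That margin comes from the classes counted, most of them cycloadditions, and holds less often outside them. Within the class, over 61 counted steps, the correction has its median at +3.7 kcal/mol; +3.4 kcal/mol to +4.9 kcal/mol holds four of five; this step lies inside that range. The reaction energy with zero-point energy of a further step of this class is estimated by its electronic reaction energy plus 3.7 kcal/mol, the margin being 1.2 kcal/mol, as far as that range reaches from the median; it is the correction's spread that the margin measures: how accurate the reaction energy is at this level is another matter. For this step the count of molecules alone leads to -51.1 kcal/mol, the calculation to -51.6 kcal/mol: a gap of 0.5 kcal/mol, inside the count's margin of 1.1 kcal/mol. The class's rule, worked likewise: -55.6 kcal/mol plus 3.7 kcal/mol gives -51.9 kcal/mol, 0.3 kcal/mol from the computed -51.6 kcal/mol, inside the class's margin of 1.2 kcal/mol; of the two the class's rule lands nearer.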